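Student: From the drawn structures alone, how close can one come to the barrier and to the geometry of the saddle point of this cycloaddition?

Let me begin with what the forecaster could see, and what not. It had the two molecules, the product, the list of bonds that change, and the method that was to be used. It had no energy, no length and no bond order. The reaction as drawn is `CC(=O)O/[CH:1]=[CH:2]\[CH:4]=[CH2:5].O=C1OC[CH:3]=[CH:8]1>>CC(=O)O[C@H:1]1[CH:2]=[CH:4][CH2:5][C@@H:3]2COC(=O)[C@H:8]12`, and partner A is `[CH2:5]=[CH:4]/[CH:2]=[CH:1]\OC(C)=O`, which bears C1, C2, C4 and C5, and partner B is `O=C1[CH:8]=[CH:3]CO1`, which bears C3 and C8. Two bonds form, C5-C3 and C1-C8. Between them C4-C2 rises to a double bond, while C5-C4, C2-C1 and C3-C8 each drop to a single bond. An acetate group hangs on C1 through its oxygen, and C8 is the ring carbon next to the lactone carbonyl.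

Now the reasoning. The forecaster reasoned that the oxygen on C1 pushes electron density into the four-carbon chain, and that the weight of the donating orbital would gather at the far end, C5. The forecaster thought that the lactone carbonyl pulls density out of the ring double bond, so that the accepting orbital should weigh heaviest on C3. Since the two heavy ends meet in C5-C3, it expected that contact to be the shorter of the two at the saddle point. C1-C8 should be the longer one in the forecaster's view, joining two carbons of lesser orbital weight that also carry more substituents. On the barrier, the forecaster judged the lactone to be only a middling reaction partner. It thought that the cis placing of the acetate group would make the reactive shape of the chain harder to reach. It also expected a further cost in free energy from binding two molecules into one ordered arrangement. With one contact advanced and the other still long, the forecaster concluded that the transition state would be central.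

Then the calculation. The reacting atoms form a ring of six atoms at the saddle point, in the endo arrangement, and the path has a single stage. The optimised structure has C5-C3 at 2.14 Å at the transition state. For this contact, the forecast of 2.15 Å for C5-C3 was 0.01 Å too long, which counts as a hit. The other new bond appears as C1-C8 at 2.32 Å. The forecast of 2.35 Å for C1-C8 was 0.03 Å too long, which counts as a hit.

Next, how high is the climb? A word on conventions comes before any energy: what follows is free energy (harmonic, 1 M) at PBE0-D3(BJ)/def2-SVP on geometries from B3LYP-D3(BJ)/def2-SVP in the gas phase wherever nothing else is named, with each barrier counted from the separated molecules. Splitting the electronic climb into its parts, the 23.5 kcal/mol of electronic energy to distort partner A, the 12.3 kcal/mol of electronic energy to distort partner B and the electronic interaction energy of -19.9 kcal/mol between them add up to the barrier of 15.9 kcal/mol in electronic energy above the separated molecules at B3LYP-D3(BJ)/def2-SVP in the gas phase. With the method varied on fixed geometries, one finds a barrier of 33.8 kcal/mol in free energy (harmonic, 1 M) above the separated molecules at ωB97X-D/def2-SVP//B3LYP-D3(BJ)/def2-SVP in the gas phase. The climb that the question is about comes out as a barrier of 28.3 kcal/mol in free energy (harmonic, 1 M) above the separated molecules at PBE0-D3(BJ)/def2-SVP//B3LYP-D3(BJ)/def2-SVP in the gas phase. As to that height, the blind forecast of 33.0 kcal/mol for the barrier in free energy (harmonic, 1 M) above the separated molecules at PBE0-D3(BJ)/def2-SVP//B3LYP-D3(BJ)/def2-SVP in the gas phase was 4.7 kcal/mol too high.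

Last, where along the path does the saddle point lie? Here by bond order is meant the Wiberg bond order in the IAO basis, by charge the IAO charge, at B3LYP-D3(BJ)/def2-SVP. By that yardstick C5-C3 has made 43% of its change in bond order at the transition state, and C1-C8 has made 30% of its change in bond order. In the computed structure, on average the two forming bonds stand at 36% of their change in bond order. On the position of the saddle point, the blind forecast that the transition state would be central does not hold: the transition state is early.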